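The forecaster thought first of an acyl group walking along a chain. We draw what it saw: `C[C:2](C[C:7](C)(O)[CH:3]=O)=[CH2:9]` on the left of the board, `C[C:2]1([CH2:9][CH:3]=O)C[C:7]1(C)O` on the right. C7 bears a methyl group, a hydroxyl group and the formyl carbon C3, and one methylene link joins it to C2, the inner carbon of an alkene whose outer end is C9. In the product a three-membered ring holds C7, C2 and that methylene link, and the formyl carbon sits on C9. Reading the two drawings against each other, C7-C3 breaks, C7-C2 forms, C3-C9 forms, and C2-C9 drops to a single bond. The four reacting atoms close a ring of four at the transition state.

From there the forecaster reasoned that the migrating carbon would have to bridge two distant centres. It reasoned that the pi bond would have to be given up while a small ring is built, so the cost should be that of an uncatalysed skeletal shift. The forecaster argued that the hydroxyl group on C7 and the methyl groups could steady some positive character, and that the carbonyl could take up some negative character in the migrating group. The forecaster judged that the product would lie above the reactant, so the saddle point should come past the midpoint. It expected the breaking bond to be already long there, and it expected the ring-closing contact to be fairly short.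

Now we turn to the optimised saddle point and start with the ring closure. The structure has C7-C2 measuring 2.17 Å at the transition state, against C7-C2 measuring 1.52 Å at the product end of the path. On this distance, the blind forecast of 2.05 Å for C7-C2 at the transition state came out 0.12 Å too short, which counts as a hit. Next we look at the bond that lets the formyl carbon go, which starts as C7-C3 measuring 1.53 Å at the reactant end of the path and reaches C7-C3 measuring 2.01 Å at the transition state. The forecast of 2.10 Å for C7-C3 came out 0.09 Å too long, which counts as a hit. The third contact, the one that receives the formyl carbon, appears as C3-C9 measuring 1.62 Å.

How far has each bond come? For that we need a convention: bond orders are Wiberg bond orders in the IAO basis and charges are IAO charges, at B3LYP-D3(BJ)/def2-SVP. With it, C3-C9 has made 80% of its change in bond order at the transition state, while C7-C3 has made 46% of its change in bond order and C7-C2 has made 22% of its change in bond order. As for the sequence, along the path C3-C9 changes before C7-C2, and the path runs in one stage. We also note that on average the three forming and breaking bonds stand at 49% of their change in bond order at the transition state. Regarding where the saddle point sits between the two ends, the blind forecast that the transition state would be late does not hold: the saddle point is central.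

That leaves the energies, and for these the level is ωB97M-V/def2-TZVP//B3LYP-D3(BJ)/def2-SVP in the gas phase and the energies are given in electronic energy, unless something else is named; a barrier is counted from the minimum at the reactant end of the path. Between the two minima the calculation gives a reaction energy of 1.1 kcal/mol in electronic energy between the minima at the two ends of the path at ωB97M-V/def2-TZVP//B3LYP-D3(BJ)/def2-SVP in the gas phase. For the height of the climb, the barrier in electronic energy above the minimum at the reactant end of the path in the gas phase, always with the saddle point and the minima on both sides as optimised at B3LYP-D3(BJ)/def2-SVP, comes to 58.3 kcal/mol at B3LYP-D3(BJ)/def2-SVP, 63.0 kcal/mol at M06-2X/def2-TZVP and 63.0 kcal/mol at ωB97M-V/def2-TZVP. Against that last value, the blind forecast of 49.0 kcal/mol for the barrier in electronic energy above the minimum at the reactant end of the path at ωB97M-V/def2-TZVP//B3LYP-D3(BJ)/def2-SVP in the gas phase came out 14.0 kcal/mol too low.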